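`C1CC1[N+:2](=[CH2:8])[O-:3].C/[N:6]=[CH:1]/CC(F)F`

How do I work out, starting from the two drawn structures, what happens when this nitrone meets this imine, and how high the barrier is?

Let us start with the drawings and take the nitrone. Its middle atom is N2, which bears the formal positive charge and carries a cyclopropyl ring. N2 holds a double bond to C8, a methylene end, and a single bond to O3, which bears the formal negative charge. So this molecule has two terminal atoms, C8 and O3, with N2 between them. Now the imine. Its double bond runs between N6 and C1. N6 carries a methyl group. C1 carries one hydrogen and a methylene group, and that methylene leads on to a carbon with two fluorine atoms. Here is the whole reaction as drawn, with the reacting atoms labelled: `C1CC1[N+:2](=[CH2:8])[O-:3].C/[N:6]=[CH:1]/CC(F)F>>C[N:6]1[CH2:8][N:2](C2CC2)[O:3][C@H:1]1CC(F)F`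

As drawn, from left to right, this step is a 1,3-dipolar cycloaddition of a nitrone to an imine.

Compare the two sides of the drawing. Two bonds form: C8-N6 and O3-C1. C8-N2 drops to a single bond, and N6-C1 drops to a single bond. The drawn product holds a ring of five atoms. N2 still carries the cyclopropyl ring there, N6 the methyl group, and C1 the chain with the two fluorine atoms.

The drawing takes us that far, and the rest needs the calculation. Two conventions come next. Energies are given in electronic energy at B3LYP-D3(BJ)/def2-SVP in the gas phase and a barrier is counted from the complex of the two partners, unless something else is named. Also, the bond orders are of Wiberg's kind, in the IAO basis. The path runs in one stage.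

Where does the transition state lie? The transition state lies at 45% of the stretch of the path in which the bonds change. Now look at the atom pairs C8 with N6 and O3 with C1 at that spot: at 45% of the stretch of the path in which the bonds change, the electronic energy at B3LYP-D3(BJ)/def2-SVP in the gas phase is 13.5 kcal/mol above the complex of the two partners, with C8-N6 at 1.90 Å (bond order 0.47), O3-C1 at 2.23 Å (0.28).

How far have the two forming bonds come at that point? At the transition state the two forming bonds stand, on average, at 39% of their change in bond order; under 40% counts as early and over 60% as late, so it is early; the per cent of the stretch measures something else, the place on the way. In the transition state the reacting atoms form a ring of five atoms, and its shape is endo: the methyl group on N6, the partner imine's nitrogen, points to the side of the dipole's middle atom, N2.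

How high is the climb? The calculation gives a 13.5 kcal/mol barrier in electronic energy above the complex of the two partners at B3LYP-D3(BJ)/def2-SVP in the gas phase. Beside it stands a second computed value, a 15.8 kcal/mol barrier in electronic energy above the complex of the two partners at ωB97M-V/def2-TZVP//B3LYP-D3(BJ)/def2-SVP in the gas phase.

Now follow the same atom pairs, C8 with N6 and O3 with C1, on along the path: at 98% of the stretch of the path in which the bonds change, the electronic energy at B3LYP-D3(BJ)/def2-SVP in the gas phase is 6.6 kcal/mol below the complex of the two partners, with C8-N6 at 1.47 Å (bond order 0.97), O3-C1 at 1.60 Å (0.79).

At 98% of that stretch the path is not yet at its end: the energy there lies 4.7 kcal/mol above the minimum at the product end of the path. The step carries a reaction energy of -11.3 kcal/mol in electronic energy between the minima at the two ends of the path at B3LYP-D3(BJ)/def2-SVP in the gas phase.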